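Could you walk me through this reaction, bond by bond, from the two starting molecules to the ring they give?

Gladly, and we will take it slowly, beginning with the drawing itself: `COC(=O)[C:4]#[N+:3][N-:5]C.CS[C:7]#[C:9]C>>COC(=O)[c:4]1[n:3][n:5](C)[c:7](SC)[c:9]1C`

Look at the left side. In the first molecule, C4 carries the methyl ester group and is joined by a triple bond to N3, which bears the formal plus charge. N3 is bonded to N5, which bears the formal minus charge and a methyl group. The reacting part of this molecule is a chain of three atoms, with C4 and N5 at its two ends. In the second molecule, C7 and C9 are joined by a triple bond; C7 carries the methylthio group through sulfur, and C9 carries a methyl group.

Now the right side. C4, N3, N5, C7 and C9 stand in a five-membered ring, three of its atoms from the first molecule and two from the second. Every substituent has stayed on its atom: the ester group on C4, a methyl group on N5, the methylthio group on C7, the other methyl group on C9. The ring as drawn carries no formal charges.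

The step drawn here, read from left to right, is a 1,3-dipolar cycloaddition of a nitrile imine to an alkyne.

Reading the labels, two bonds form, C4-C9 and N5-C7. The carbon bearing the ester group thus ends up bonded to the carbon bearing the methyl group, and the nitrogen bearing its methyl group ends up bonded to the carbon bearing sulfur.

The drawing leaves open how high the barrier is and where on the path the transition state lies, so from here on we need the calculation. Unless the sentence names something else, read every energy as electronic energy at B3LYP-D3(BJ)/def2-SVP in the gas phase and every barrier as measured from the complex of the two partners. By bond order is meant the Wiberg bond order in the IAO basis.

Keep your eye on the atom pairs C4 and C9, and N5 and C7. Once 3% of the stretch of the path in which the bonds change lies behind, the electronic energy at B3LYP-D3(BJ)/def2-SVP in the gas phase has come to 8.4 kcal/mol above the complex of the two partners; C4-C9 measures 2.54 Å (bond order 0.09), N5-C7 measures 2.63 Å (0.07).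

How high is the barrier? The calculation gives a barrier that comes to 10.6 kcal/mol above the complex of the two partners, in electronic energy at B3LYP-D3(BJ)/def2-SVP in the gas phase. Right beside it stands a barrier that comes to 12.1 kcal/mol above the complex of the two partners, in electronic energy at ωB97M-V/def2-TZVP//B3LYP-D3(BJ)/def2-SVP in the gas phase.

Where does the transition state lie? 20% of the stretch of the path in which the bonds change lies before the transition state. At the transition state the two forming bonds stand, on average, at 16% of their change in bond order; under 40% counts as early and over 60% as late, so it is early; the per cent of the stretch measures something else, the place on the way. Along the path the bonds change in one stage.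

Now look at C4-C9 and N5-C7 again, on the other side of the transition state. Once 75% of the stretch of the path in which the bonds change lies behind, the electronic energy at B3LYP-D3(BJ)/def2-SVP in the gas phase has come to 38.8 kcal/mol below the complex of the two partners; C4-C9 measures 1.55 Å (bond order 1.04), N5-C7 measures 1.86 Å (0.82).

At 75% of that stretch the path is not yet at its end: the energy there lies 67.7 kcal/mol above the minimum at the product end of the path. For the step from end to end, the calculation finds a reaction energy that comes to -106.5 kcal/mol between the minima at the two ends of the path, in electronic energy at B3LYP-D3(BJ)/def2-SVP in the gas phase.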